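Two bonds have to be made in `[N-:6]=[N+:5]=[O:1].CCC(=O)[C:8](C)=[CH2:9]>>CCC(=O)[C@@:8]1(C)[N:6]=[N:5][O:1][CH2:9]1`: O1-C9 and N6-C8. Across the same step C9-C8 drops to a single bond, and O1-N5 drops to a single bond.

Which atoms meet? O1 and N6 are the two ends of nitrous oxide, with N5 in the middle. C9 is the methylene end of the alkene, and C8 carries a methyl group and the ketone carbonyl group. O1 therefore ends up on C9 and N6 on C8, so a five-membered ring closes through O1, N5, N6, C8 and C9.

The step drawn here, read from left to right, is a 1,3-dipolar cycloaddition of nitrous oxide to an alkene.

Where does the structure of the saddle point come from? The saddle point and the minima on both sides were optimised at B3LYP-D3(BJ)/def2-SVP in gas phase, and every other level is a single point on those geometries. At the saddle point the reacting atoms form a ring of five atoms. The arrangement there is s-cis: the carbonyl group on C8 has its oxygen on the same side of its bond to C8 as the double bond C9-C8.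

That leaves three open questions. How high is the barrier at each level? What is the reaction energy at each level? And how far do the barriers at the single-point levels stand from the barrier at the level of the optimisation?

Energies are given in electronic energy at B3LYP-D3(BJ)/def2-SVP in the gas phase and a barrier is counted from the separated molecules, unless something else is named. For this saddle point the calculation arrives at a 23.7 kcal/mol barrier at B3LYP-D3(BJ)/def2-SVP in the gas phase, in electronic energy, above the separated molecules. A change of basis set brings a 21.9 kcal/mol barrier at B3LYP-D3(BJ)/6-31G(d)//B3LYP-D3(BJ)/def2-SVP in the gas phase, in electronic energy, above the separated molecules. Another functional, with the basis set of the optimisation, brings a 27.9 kcal/mol barrier at ωB97X-D/def2-SVP//B3LYP-D3(BJ)/def2-SVP in the gas phase, in electronic energy, above the separated molecules.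

Now the two ends of the step, nitrous oxide and the alkene on one side and the ring on the other. The optimisation level yields a reaction energy of -5.1 kcal/mol at B3LYP-D3(BJ)/def2-SVP in the gas phase, in electronic energy, between the separate, relaxed molecules of the two sides. The change of basis set brings a reaction energy of -9.2 kcal/mol at B3LYP-D3(BJ)/6-31G(d)//B3LYP-D3(BJ)/def2-SVP in the gas phase, in electronic energy, between the separate, relaxed molecules of the two sides. The other functional brings a reaction energy of -9.5 kcal/mol at ωB97X-D/def2-SVP//B3LYP-D3(BJ)/def2-SVP in the gas phase, in electronic energy, between the separate, relaxed molecules of the two sides.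

How far apart do the barriers stand? For the change of basis set, in electronic energy in the gas phase, the change from B3LYP-D3(BJ)/def2-SVP to B3LYP-D3(BJ)/6-31G(d)//B3LYP-D3(BJ)/def2-SVP lowers the barrier, counted from the separated molecules, by 1.8 kcal/mol. For the change of functional, in electronic energy in the gas phase, the change from B3LYP-D3(BJ)/def2-SVP to ωB97X-D/def2-SVP//B3LYP-D3(BJ)/def2-SVP raises the barrier, counted from the separated molecules, by 4.2 kcal/mol.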